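A: Take the groups next to the metal before anything else. What sits on it in this step? `[Rh+2:1]<-1<-2<-3<-4(<-[n:6]5c6n(c(C(F)(F)F)cc5-c5[cH:3]cc(OC)cc5)nc(c6)-c5sccc5)(<-[cH]5[cH-]4[cH]1[cH]2[cH]35)[O:4]C(C)=[O:5]>>[Rh+2:1]<-1<-2<-3<-45(<-[n:6]6c7n(nc(c7)-c7sccc7)c(cc6-c6ccc(c[c:3]65)OC)C(F)(F)F)(<-[O:4]=C(C)[OH:5])<-[cH]5[cH]1[cH]4[cH-]2[cH]53`

B: At the start Rh1 bears cyclopentadienyl and acetate, and N6 of the fused ring system sits on the metal as well. Both energies and geometries were produced by a neural network potential, OrbMol v2.

A: How do I read the marks around the carbon ring?

B: An arrow in the drawing marks a ligand atom that lends electrons to the metal, and arrows from neighbouring carbons stand together for one side-on hold.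

A: And what hangs on the fused rings?

B: The carbon beside N6 carries a methoxyphenyl ring, and C3 is the ortho carbon of that ring, holding H3. A trifluoromethyl group and a thienyl ring sit at the far edge of the fused system.

A: Which atoms move?

B: By the drawing, Rh1-C3 and H3-O5 form, and C3-H3 breaks. The step is a carbon-hydrogen cleavage at rhodium in which a bound carboxylate takes the hydrogen.

A: What does the end look like on paper?

B: The aryl ring now sits on Rh1 through C3, and a ring runs through Rh1, C3, the ipso carbon, the carbon beside N6, and N6 itself. The acetate has become acetic acid, held through O4.

A: Does the drawing tell me how far C3 is from the metal at the start?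

B: At the start C3 is within reach of Rh1, a contact that is not drawn.

A: Which form of the acetate is the start, then?

B: The start is the form with one carboxylate arm free, and the cost of getting there from the chelate is left out.

A: And what is the total charge?

B: The complex bears one positive charge in all, with no counterion.

A: Now the shape. How do the three moving bonds go?

B: At the start Rh1-C3 is 2.56 Å, at the transition state 2.21 Å, at the end 2.02 Å. C3-H3 is 1.09 Å at the start and 1.28 Å at the saddle. H3-O5 runs from 1.41 Å in the transition state to 0.98 Å at the end.

A: What path does the hydrogen take on its way across?

B: The angle C3-H3-O5 measures 163° at the transition state.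

A: And how does the acetate hold on to the metal meanwhile?

B: Rh1-O4 runs from 2.01 Å through 2.06 Å in the transition structure to 2.14 Å. The angle O4-Rh1-C3 is 103° at the saddle point.

A: What about the bite of the new ring?

B: At the saddle point the angle N6-Rh1-C3 is 77°, at the end 79°.

A: Where do the energies come from?

B: OrbMol v2 aims to copy ωB97M-V/def2-TZVPD, and a small network taught at that level on similar steps corrected the electronic energies.

A: What stays outside those numbers?

B: Zero-point energy is not part of the electronic energies, while a hydrogen moves in this step.

A: Which energy do we quote, and how tall is the step?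

B: Barriers start from the starting minimum, in gas-phase electronic energy. The hydrogen crosses a 3.9 kcal/mol barrier. A single initial conformer underlies the barrier.

A: Where does the step finish?

B: The end lies 17.7 kcal/mol below the start.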